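`C[C@H:4](Br)[C:3](=[O:8])[CH:5]=[N+:6]=[N-:2]>>C[C@H:4](Br)[CH:5]=[C:3]=[O:8].[N:6]#[N:2]`

`CCO[C@@H:4](C)[C:3](=O)[CH:5]=[N+:6]=[N-:2]>>CCO[C@@H:4](C)[CH:5]=[C:3]=O.[N:6]#[N:2]`

As drawn, from left to right, either reaction is a Wolff rearrangement.

The one change between the two structures is the group on C4: the bromo member has a bromine atom there, and the ethoxy member has an ethoxy group joined through its oxygen. Everything else in the two drawings is shared. Each starting material is a diazo ketone. C3 is the carbonyl carbon, bonded to C4 on one side and to C5 on the other. C5 carries one hydrogen and the diazo unit, with N6 drawn positive and N2 drawn negative. C4 is a stereocentre and carries a methyl group, one hydrogen and the changed group.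

In both reactions C4-C5 forms, C4-C3 breaks and C5-N6 breaks. C3-C5 rises to a double bond, and N6-N2 rises to a triple bond. The changed group sits directly on a reacting atom: C4 gains one bond and loses another. The products are dinitrogen and a ketene. In the ketene, C5 holds C4 and one hydrogen and is double-bonded to C3, and C3 is double-bonded to its oxygen. C4 keeps its methyl group, its hydrogen and its bromine atom or ethoxy group.

Electronic energy and the gas phase apply to every barrier here; the energies at both levels rest on the geometries optimised at B3LYP-D3(BJ)/def2-SVP; a barrier means, for both members, the height above the reactant at its lowest located minimum; two barriers that lie 1.0 kcal/mol or less apart count as too close to call.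

For the bromo member the barrier at M06-2X/def2-TZVP is 39.4 kcal/mol, for the ethoxy member it is 41.6 kcal/mol: the two lie 2.2 kcal/mol apart, and the bromo member has the lower barrier.

At ωB97M-V/def2-TZVP the barrier is 35.2 kcal/mol for the bromo member and 38.2 kcal/mol for the ethoxy member: the two lie 3.0 kcal/mol apart, and the bromo member has the lower barrier.

The bromo member's barrier moves by -4.2 kcal/mol from M06-2X/def2-TZVP to ωB97M-V/def2-TZVP, the ethoxy member's by -3.4 kcal/mol; the gap between the two, counted as the ethoxy member's barrier less the bromo member's, changes from +2.2 kcal/mol to +3.0 kcal/mol, by 0.8 kcal/mol.

Taking the counted pairs of the class together, 135 pairs of 108 reactions, the sizes of the moves have these medians: 4.1 kcal/mol for a barrier, 0.3 kcal/mol for a gap; for eight of ten gaps the move is 0.5 kcal/mol or less; among the 82 pairs with a called gap at M06-2X/def2-TZVP the order is the same at ωB97M-V/def2-TZVP for 81, the other way round for none and too close to call for 1; this pair is among those counted.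

Turning to a further pair of the class, the gap at M06-2X/def2-TZVP carries over to ωB97M-V/def2-TZVP as it is, within 0.5 kcal/mol in eight cases of ten; the barriers themselves move at least twice as far: 4.1 kcal/mol in the median against 0.3 kcal/mol; none of these numbers says how accurate either level is.

Worked on this pair: a move of 0.8 kcal/mol, beyond the allowance of 0.5 kcal/mol; and the order stands: the lower barrier is the bromo member's at M06-2X/def2-TZVP and at ωB97M-V/def2-TZVP.

How often such an estimate holds was counted on some computed cases of the class; for further cases it may hold less often.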